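The azide `C=C[N:2]=[N+:7]=[N-:3]` and the allyl ether `COC[CH:8]=[CH2:9]` can join in two orientations, and the two paths differ only in which nitrogen end meets which alkene carbon. The azide carries its vinyl group on N2, while N3 is the terminal nitrogen and N7 links the two. In the alkene, C8 bears the methoxymethyl group and C9 is the methylene end.

On the substituted carbon at substituted nitrogen path the new bonds are N2-C8 and N3-C9, and the product is `C=C[N:2]1[N:7]=[N:3][CH2:9][C@@H:8]1COC`, a five-membered ring in which the carbon bearing the side chain stands next to the vinyl-bearing nitrogen. On the substituted carbon at terminal nitrogen path the pairing is turned round: the new bonds are N2-C9 and N3-C8, and the product is `C=C[N:2]1[N:7]=[N:3][C@H:8](COC)[CH2:9]1`, in which the methylene carbon stands next to the vinyl-bearing nitrogen. In both products the link between C8 and C9 is drawn as a single bond, as is that between N2 and N7, and a nitrogen-nitrogen double bond remains between N7 and N3. At each transition state the reacting atoms form a ring of five atoms.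

The drawn structures leave several things open. How far have the two new bonds come at each saddle point? Do the two ends of the azide engage evenly? How high is each barrier from the common starting point, and how wide is the gap between the two?

The bonds are taken up before the energies, and a convention is needed for them: by bond order is meant the Wiberg bond order in the IAO basis, at B3LYP-D3(BJ)/def2-SVP. Where the side chain meets the vinyl-bearing nitrogen, N2-C8 has made 31% of its change in bond order at the transition state of the substituted carbon at substituted nitrogen path, and N3-C9 has made 37% of its change in bond order. This saddle point also shows a synchronicity of 0.91 at the transition state of the substituted carbon at substituted nitrogen path. In the reversed orientation, N2-C9 has made 33% of its change in bond order at the transition state of the substituted carbon at terminal nitrogen path, and N3-C8 has made 36% of its change in bond order. The optimised structure there has a synchronicity of 0.96 at the transition state of the substituted carbon at terminal nitrogen path. Setting the two saddle points side by side, the mean share of their change in bond order that the two forming bonds have made at the transition state of the substituted carbon at substituted nitrogen path, 34%, and that at the transition state of the substituted carbon at terminal nitrogen path, 34%, are about the same. As to their place along the reaction coordinate, the transition state is early in both paths.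

The energies also need their convention: what follows is electronic energy at ωB97M-V/def2-TZVP on geometries from B3LYP-D3(BJ)/def2-SVP in the gas phase wherever nothing else is named, with each barrier counted from the separated molecules. Both paths start from the same pair of molecules, and the barriers therefore share one zero. In the calculation, the barrier in electronic energy above the separated molecules at ωB97M-V/def2-TZVP//B3LYP-D3(BJ)/def2-SVP in the gas phase on the substituted carbon at substituted nitrogen path, 20.6 kcal/mol, and that on the substituted carbon at terminal nitrogen path, 20.0 kcal/mol, are about the same. For the gap itself, the barrier in electronic energy above the separated molecules at ωB97M-V/def2-TZVP//B3LYP-D3(BJ)/def2-SVP in the gas phase of the substituted carbon at terminal nitrogen path and that of the substituted carbon at substituted nitrogen path lie 0.6 kcal/mol apart, which counts as about the same.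

The next question concerns the two ring products, which are isomers that differ in the position of the methoxymethyl group. For them, the reaction energy in electronic energy between the separate, relaxed molecules of the two sides at ωB97M-V/def2-TZVP//B3LYP-D3(BJ)/def2-SVP in the gas phase on the substituted carbon at substituted nitrogen path, -34.3 kcal/mol, and that on the substituted carbon at terminal nitrogen path, -35.2 kcal/mol, are about the same.

A further question is what the barriers look like at the level that supplied the geometries. There, the barrier in electronic energy above the separated molecules at B3LYP-D3(BJ)/def2-SVP in the gas phase on the substituted carbon at substituted nitrogen path, 14.3 kcal/mol, and that on the substituted carbon at terminal nitrogen path, 13.5 kcal/mol, are about the same.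

What remains is the verdict on the fork, and on that point the substituted carbon at terminal nitrogen path and the substituted carbon at substituted nitrogen path lie too close to name a winner.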